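`O=[C:4]([CH:9]=[N+:7]=[N-:5])[CH2:2]C1CC1`

Start with the groups. C4 is a carbonyl carbon: it holds the oxygen, and its two carbon neighbours are C2 and C9. C9 carries one hydrogen and the diazo group, with N7 bonded to C9 and N5 at the end of that chain. Formal charges as drawn: plus on N7, minus on N5. C2 is a methylene carbon with two hydrogens, and besides its bond to C4 it has a bond to a cyclopropyl group. That group is a three-membered carbon ring, drawn intact on both sides of the arrow.

The whole reaction as drawn: `O=[C:4]([CH:9]=[N+:7]=[N-:5])[CH2:2]C1CC1>>[N:5]#[N:7].O=[C:4]=[CH:9][CH2:2]C1CC1`. On the left stands the diazo ketone `[N-]=[N+]=CC(=O)CC1CC1`; on the right stand dinitrogen, `N#N`, and the ketene `O=C=CCC1CC1`.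

The step drawn here, read from left to right, is a Wolff rearrangement.

Now the bookkeeping, label by label. One bond forms and two break: C2-C9 forms, C2-C4 breaks, C9-N7 breaks. So the methylene carbon C2 changes partner, from the carbonyl carbon C4 to C9, and it carries its two hydrogens and the cyclopropyl group along. C9 parts from the nitrogens in the same step. The drawn single bond C4-C9 rises to a double bond. N7-N5, a double bond as drawn in the reactant, is a triple bond in the product, and neither nitrogen has a formal charge there.

Neighbour check, atom by atom. C9 has C4 and N7 as heavy neighbours on the left, C4 and C2 on the right, and it keeps its hydrogen. C4 has the oxygen, C2 and C9 on the left, the oxygen and C9 on the right, with a double bond to each. C2 has C4 and a ring carbon on the left, C9 and a ring carbon on the right.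

Reading the chain outward from the ring helps: the reactant runs C2, C4, C9, and the ketene runs C2, C9, C4, with the oxygen at the end on C4. No hydrogen changes its carbon. One reactant gives two products, the two nitrogens leaving as a separate molecule.

At B3LYP-D3(BJ)/def2-SVP in the gas phase: electronic energies, counted from the minimum at the reactant end of the path; a bond's progress is the share made of its change in Wiberg bond order between the path's two ends. This step's barrier is 43.2 kcal/mol and its reaction energy -23.8 kcal/mol. At the saddle point C2-C9 measures 2.24 Å (bond order 0.17), C2-C4 measures 1.60 Å (bond order 0.80) and C9-N7 measures 2.15 Å (bond order 0.24). At the saddle point the three forming and breaking bonds have come 39% of their way on the mean; its class, 90 steps computed alike, has a median of 40%, with eight of ten from 39% to 41%: this step lies at the lower edge of that span. Up to a reaction energy of -23.2 kcal/mol, their median, these steps make up the more downhill half, with saddle points at a median of 40%; the other half at 40%: in this class the two halves do not part clearly; this step is of the more downhill half. The 87 classes computed alike, cut in three by their median reaction energies: in the most downhill third (-107.9 kcal/mol to -31.5 kcal/mol) the classes' saddle points lie at a median of 27%, in the middle third at 39%, in the third at the uphill end (-9.5 kcal/mol to +39.7 kcal/mol) at 51%; this step's class, at -23.2 kcal/mol, is of the middle third; for related steps textbooks know this direction, the more downhill the earlier the saddle point, as the Hammond postulate. On the same geometries the more reliable ωB97M-V/def2-TZVP gives this step a barrier of 33.2 kcal/mol. For steps of this kind ωB97M-V/def2-TZVP puts the reaction energy about 10 kcal/mol lower than B3LYP-D3(BJ)/def2-SVP does, which would make it about -34 kcal/mol for this step. At ωB97M-V/def2-TZVP the median reaction energy for this step's class would be about -33 kcal/mol in place of -23.2 kcal/mol.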